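What happens to the atoms when these two molecules react with each other?

Let us take it slowly, and start with the ring of five atoms in which the bonds change, reading it off the reaction as drawn: `Cl[C:4]#[N+:1][O-:2].CC[C:3](C)=[S:6]>>CC[C@@:3]1(C)[O:2][N:1]=[C:4](Cl)[S:6]1`. The ring holds C4, N1, O2, C3 and S6. Three of these atoms come from one molecule, in the chain C4, N1, O2, and two come from the other, C3 and S6. On the left, C4 carries the chlorine and is triple-bonded to N1; N1 bears a positive formal charge and is joined to O2, which bears a negative one. In the other molecule, C3 carries a methyl and an ethyl group and is double-bonded to S6.

The step drawn here, read from left to right, is a 1,3-dipolar cycloaddition of a nitrile oxide to a thiocarbonyl group.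

Now compare the two sides of the drawing. Two bonds form: C4 meets S6 at one end of the chain, and O2 meets C3 at the other. S6-C3 drops to a single bond. C4-N1 stands as a double bond in the ring on the right, and C4 keeps its chlorine. C3 keeps its methyl and ethyl groups and ends up bonded to both O2 and S6.

Three things stay open, and we will take each one when the walk reaches it. For the walk itself, energies are given in electronic energy at B3LYP-D3(BJ)/def2-SVP in the gas phase, unless something else is named, and a barrier is counted from the complex of the two partners. The charges are IAO charges and the bond orders are of Wiberg's kind, in the IAO basis.

Take the atom pairs C4-S6 and O2-C3 in the calculation: at 2% of the stretch of the path in which the bonds change the electronic energy at B3LYP-D3(BJ)/def2-SVP in the gas phase is 3.3 kcal/mol above the complex of the two partners, with C4-S6 at 2.81 Å (bond order 0.06), O2-C3 at 2.72 Å (0.05).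

Where does the transition state lie? The transition state lies at 25% of the stretch of the path in which the bonds change.

How high does it stand? The calculation gives a 5.2 kcal/mol barrier in electronic energy above the complex of the two partners at B3LYP-D3(BJ)/def2-SVP in the gas phase. Beside it stands a 7.4 kcal/mol barrier in electronic energy above the complex of the two partners at ωB97M-V/def2-TZVP//B3LYP-D3(BJ)/def2-SVP in the gas phase.

How far have the bonds come at that point? Judged by how far the bond changes have come at the transition state, 18% on average (under 40% early, over 60% late), the transition state is early; the per cent of the stretch says where it lies on the way, which is another measure. Along the path the bonds change in one stage.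

Now read C4-S6 and O2-C3 again in the calculation: at 98% of the stretch of the path in which the bonds change the electronic energy at B3LYP-D3(BJ)/def2-SVP in the gas phase is 36.8 kcal/mol below the complex of the two partners, with C4-S6 at 1.85 Å (bond order 0.99), O2-C3 at 1.53 Å (0.86).

At 98% of that stretch the path is not yet at its end: the energy there lies 5.5 kcal/mol above the minimum at the product end of the path. The step has a reaction energy in electronic energy between the minima at the two ends of the path at B3LYP-D3(BJ)/def2-SVP in the gas phase that comes to -42.3 kcal/mol. For steps of this kind the more reliable ωB97M-V/def2-TZVP puts the reaction energy about 10 kcal/mol lower than B3LYP-D3(BJ)/def2-SVP does, which would make it about -52 kcal/mol for this step.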